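What has to happen to the bonds in `C[C:1]([O:5][C@@H:7](C1CCC1)[CH:8]=[CH2:9])=[CH2:2]>>C[C:1](=[O:5])[CH2:2][CH2:9]/[CH:8]=[CH:7]\C1CCC1`?

C2-C9 has to form and O5-C7 has to break. The step drawn here, read from left to right, is a Claisen-type [3,3]-sigmatropic rearrangement of an allyl vinyl or allyl aryl ether, sulfide or amine.

On the left stands an ether, in which O5 links C1 and C7. C1 is joined by a double bond to the terminal carbon C2, and it also carries a methyl group. C7 is a stereocentre as drawn, bearing a hydrogen, a cyclobutyl ring and C8. C8 carries a hydrogen of its own and is joined by a double bond to the terminal carbon C9.

On the right stands a ketone, in which C1 carries O5 as its carbonyl oxygen, a methyl group and C2. C1-O5 rises to a double bond, and C2-C1 drops to a single bond. C7-C8 rises to a double bond, and C8-C9 drops to a single bond. C2 and C9 each carry two hydrogens in the product, and the chain runs from C1 through C2 and C9 to C8 and C7. C7 is now a doubly bonded carbon bearing a hydrogen and the cyclobutyl ring. As drawn, C9 and that ring stand cis across C7-C8.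

The two levels differ in how the energy is computed, not in the structures: the geometries are those of B3LYP-D3(BJ)/def2-SVP; by reaction energy is meant the difference between the reactant and the product, each at its lowest located minimum; all energies are electronic energies in the gas phase. The reaction energy of this step is -17.5 kcal/mol at M06-2X/def2-TZVP, -19.4 kcal/mol at ωB97M-V/def2-TZVP; that is a shift of -1.9 kcal/mol. Among the 2,197 steps counted for this class, the same change of level shifts the reaction energy by -2.6 kcal/mol in the median, by -3.4 kcal/mol to -1.4 kcal/mol in eight of ten; this step is among those counted and lies inside that span. For a further step in this class, take 2.6 kcal/mol off its reaction energy at M06-2X/def2-TZVP to estimate the one at ωB97M-V/def2-TZVP, give or take 1.2 kcal/mol (how far that span reaches from its median); the margin tells how well the one level can stand in for the other in this class, not how accurate either is. This step by the rule: -17.5 kcal/mol less 2.6 kcal/mol comes to -20.1 kcal/mol, against -19.4 kcal/mol at ωB97M-V/def2-TZVP, 0.7 kcal/mol away, inside the margin.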